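Question: what barrier stands between the two sides of `CCC[NH2+:5][BH3-:1].C[N:4]=[CH2:6]>>CCC[NH:5][BH2:1].C[NH:4][CH3:6]`, with H5-N4 and H1-C6 to be made and H5-N5 and B1-H1 to be broken? As drawn, from left to right, this step is a transfer of two hydrogens from an amine borane to an imine. The amine borane is one neutral molecule drawn with two formal charges, a positive one on N5 and a negative one on B1. N5 carries a propyl group, H5 and one further hydrogen, and it is joined to B1. B1 carries H1 and two further hydrogens. The imine has a methyl group on N4 and a methylene end, C6, and these two atoms share the double bond. H5 passes from N5 to N4, and H1 passes from B1 to C6. In the same step C6-N4 drops to a single bond. On the right, N5 and B1 bear no formal charge, N5 with one hydrogen and B1 with two; N4 bears the former H5, and C6, now holding the former H1, is a methyl group. Harmonic frequencies, geometries and energies all come from B3LYP-D3(BJ)/def2-SVP; ideal gases, 1 atm each, 298.15 K; both barriers are heights above the separated molecules; throughout this class two molecules meet at the saddle point. The Gibbs free energy of activation is the electronic barrier plus the changes in zero-point energy and thermal enthalpy, plus the entropy term, which is minus the temperature times the change in entropy. On this step a correction of +10.4 kcal/mol links the electronic barrier, 5.4 kcal/mol, to the barrier in free energy, 15.8 kcal/mol. Two molecules become one unit at the saddle point, so free motion turns into vibration: the entropy term alone comes to +12.6 kcal/mol. The class is counted over 122 steps: their median correction is +10.4 kcal/mol, and four in five of them fall between +9.2 kcal/mol and +11.7 kcal/mol; the step told here lies inside that range. For a further step of the class: its electronic barrier plus 10.4 kcal/mol, margin 1.3 kcal/mol: enough in at least four of five counted steps. Here: 15.8 kcal/mol by the sum, 15.8 kcal/mol by the calculation: 0.0 kcal/mol apart, inside the margin. This step's electronic barrier is better taken from ωB97M-V/def2-TZVP, which on the same geometries gives 14.4 kcal/mol.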